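In the reaction as drawn, `C=C[N:4]=[N+:7]=[N-:2].COC(=O)[C:8]#[C:9]C(F)(F)F>>C=C[n:4]1[n:7][n:2][c:9](C(F)(F)F)[c:8]1C(=O)OC`, a vinyl group sits on N4, a methyl ester group on C8 and a trifluoromethyl group on C9. As drawn, from left to right, this step is a 1,3-dipolar cycloaddition of an azide to an alkyne. On the left stands vinyl azide, `C=C[N:4]=[N+:7]=[N-:2]`, a chain of three nitrogens in which N4 carries the vinyl group, N7 is the central atom with a formal positive charge, and N2 is the terminal atom with a formal negative charge. Its partner, `COC(=O)[C:8]#[C:9]C(F)(F)F`, is an alkyne ester: C8 and C9 are joined by a triple bond, the carbonyl carbon of the ester group is attached to C8, and the carbon of the trifluoromethyl group is attached to C9. Neither C8 nor C9 bears a hydrogen. On the right stands one molecule, `C=C[n:4]1[n:7][n:2][c:9](C(F)(F)F)[c:8]1C(=O)OC`, and every atom of both reactants is in it. Its five-membered triazole ring runs N4, N7, N2, C9, C8 and back to N4. Two new bonds are drawn: N4-C8 forms, joining the vinyl-bearing nitrogen to the ester-bearing carbon, and N2-C9 forms, joining the terminal nitrogen to the trifluoromethyl-bearing carbon. The triple bond of the alkyne and the formal charges of the azide are absent from the product as drawn. In the product, N4 is bonded to three atoms: the vinyl carbon, N7 and C8. The geometries come from B3LYP-D3(BJ)/def2-SVP and stay the same at both levels; by reaction energy is meant the difference between the separate, relaxed molecules of the two sides; the comparison is of electronic energies in the gas phase. At B3LYP-D3(BJ)/def2-SVP this step's reaction energy is -79.7 kcal/mol; at B3LYP-D3(BJ)/def2-TZVP it is -70.3 kcal/mol, a shift of +9.4 kcal/mol. For this class (427 counted steps), the median shift is +8.2 kcal/mol and eight of ten fall between +7.1 kcal/mol and +9.3 kcal/mol; this step is among those counted and lies over that span. For a further step in this class, add 8.2 kcal/mol to its reaction energy at B3LYP-D3(BJ)/def2-SVP to estimate the one at B3LYP-D3(BJ)/def2-TZVP; 1.1 kcal/mol is the margin, that span's farthest reach from its median; the margin tells how well the one level can stand in for the other in this class, not how accurate either is. This step by the rule: -79.7 kcal/mol plus 8.2 kcal/mol comes to -71.5 kcal/mol, where B3LYP-D3(BJ)/def2-TZVP gives -70.3 kcal/mol, a gap of 1.2 kcal/mol, outside the margin.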